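Look at what is drawn on the board: `COC(=O)CC[S:8]C.C/C=C/[CH2:2][Cl:5]>>C/C=C/[CH2:2][S@@+:8](C)CCC(=O)OC.[Cl-:5]`. What sits on the reacting atoms? S8 carries a methyl group and a chain of two methylene groups that leads to the methyl ester. C2 is a methylene carbon. It carries Cl5 and stands next to a trans carbon-carbon double bond, and the far end of that double bond bears a methyl group. Which bonds change? S8-C2 forms and C2-Cl5 breaks. Now count the charges: both reactants are neutral, while the right-hand side shows a positive sulfur and a chloride anion.

As drawn, from left to right, this step is a bimolecular alkylation of a sulfide by an alkyl halide to a sulfonium salt.

What would you expect from these structures alone? A forecaster who saw only the drawings reasoned that the double bond beside C2 would lower the barrier relative to a simple primary alkyl chloride. The ester group was expected to reduce the nucleophilicity of the sulfur slightly. Soft sulfur should pair well with an allylic carbon. Chloride was thought to be a serviceable leaving group. The forecaster concluded that the barrier should be typical of a sulfide alkylation by an activated primary halide in a polar solvent.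

And the far end of the path? The forecaster reasoned that the continuum would stabilise both ions, but that sulfonium salts from chlorides should not be strongly favoured. It expected the step to end slightly downhill overall.

Now let us turn to the calculation. What follows is electronic energy at ωB97M-V/def2-TZVP on geometries from B3LYP-D3(BJ)/ma-def2-SVP (with p functions on hydrogen) in a conductor-like polarizable continuum model of acetonitrile wherever nothing else is named, with each barrier counted from the separated molecules; the geometries were optimised in that medium too. How high is the saddle point, then? The climb from the two molecules comes out as a barrier of 15.8 kcal/mol in electronic energy above the separated molecules at ωB97M-V/def2-TZVP//B3LYP-D3(BJ)/ma-def2-SVP (with p functions on hydrogen) in a conductor-like polarizable continuum model of acetonitrile. Concerning that height, the blind forecast of 20.0 kcal/mol for the barrier in electronic energy above the separated molecules at ωB97M-V/def2-TZVP//B3LYP-D3(BJ)/ma-def2-SVP (with p functions on hydrogen) in a conductor-like polarizable continuum model of acetonitrile came out 4.2 kcal/mol too high.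

What happens if you keep the geometries and change the method? The barrier in electronic energy above the separated molecules in a conductor-like polarizable continuum model of acetonitrile, always with the saddle point and the minima on both sides as optimised at B3LYP-D3(BJ)/ma-def2-SVP (with p functions on hydrogen), comes to 4.1 kcal/mol at B3LYP-D3(BJ)/ma-def2-SVP (with p functions on hydrogen), 12.6 kcal/mol at PBE0-D3(BJ)/def2-TZVP, 15.4 kcal/mol at ωB97X-D/def2-TZVP and 15.8 kcal/mol at ωB97M-V/def2-TZVP.

What does the surrounding continuum do to the climb? Take the first of three media. Going from the gas phase to a conductor-like polarizable continuum model of dichloromethane at B3LYP-D3(BJ)/ma-def2-SVP (with p functions on hydrogen), both on the geometries optimised in a conductor-like polarizable continuum model of acetonitrile, in electronic energy, lowers the barrier, counted from the separated molecules, by 9.8 kcal/mol. Here is the second: going from the gas phase to a conductor-like polarizable continuum model of acetonitrile at B3LYP-D3(BJ)/ma-def2-SVP (with p functions on hydrogen), both on the geometries optimised in a conductor-like polarizable continuum model of acetonitrile, in electronic energy, lowers the barrier, counted from the separated molecules, by 11.3 kcal/mol. The third completes the set: going from the gas phase to a conductor-like polarizable continuum model of water at B3LYP-D3(BJ)/ma-def2-SVP (with p functions on hydrogen), both on the geometries optimised in a conductor-like polarizable continuum model of acetonitrile, in electronic energy, lowers the barrier, counted from the separated molecules, by 11.5 kcal/mol.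

Where does the step lead? The path has a reaction energy of -5.1 kcal/mol in electronic energy between the minima at the two ends of the path at ωB97M-V/def2-TZVP//B3LYP-D3(BJ)/ma-def2-SVP (with p functions on hydrogen) in a conductor-like polarizable continuum model of acetonitrile. The same path shows a reaction energy of -8.0 kcal/mol in electronic energy between the minima at the two ends of the path at B3LYP-D3(BJ)/ma-def2-SVP (with p functions on hydrogen) in a conductor-like polarizable continuum model of acetonitrile. The two sides also have a reaction energy of -1.5 kcal/mol in electronic energy between the separate, relaxed molecules of the two sides at ωB97M-V/def2-TZVP//B3LYP-D3(BJ)/ma-def2-SVP (with p functions on hydrogen) in a conductor-like polarizable continuum model of acetonitrile. The blind forecast of -3.0 kcal/mol for the reaction energy in electronic energy between the separate, relaxed molecules of the two sides at ωB97M-V/def2-TZVP//B3LYP-D3(BJ)/ma-def2-SVP (with p functions on hydrogen) in a conductor-like polarizable continuum model of acetonitrile came out 1.5 kcal/mol too low, which counts as a hit.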